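What barrier does each level of theory give for the saddle point of this step, and how far does each stand from the barrier at the level of the geometry?

The reaction as drawn is `Clc1ccc(/[CH:4]=[S+:9]/[O-:2])cc1.C[C:8]#[CH:3]>>C[C:8]1=[CH:3][C@H:4](c2ccc(Cl)cc2)[S:9][O:2]1`. On the left, C4 carries a para-chlorophenyl group and a hydrogen and is double-bonded to S9, which holds the positive charge and carries O2 with the negative charge. In the other molecule, C8 carries a methyl group and C3 carries a hydrogen. On the right stands a ring of five atoms: C8, C3, C4, S9 and O2. Two bonds form, C4-C3 and O2-C8, while C4-S9 drops to a single bond and C3-C8 drops to a double bond.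

The step drawn here, read from left to right, is a 1,3-dipolar cycloaddition of a sulfine (a thiocarbonyl oxide) to an alkyne.

The calculation located the saddle point and the minima on both sides at B3LYP-D3(BJ)/def2-SVP, and each other level is a single point on those geometries. What barrier does each level give? What reaction energy? How far does each barrier stand from the one at the geometry's own level?

For the energies, unless something else is named, an energy here is an electronic energy at B3LYP-D3(BJ)/def2-SVP in the gas phase, and a barrier is counted from the separated molecules. The calculation gives the step a barrier of 9.6 kcal/mol in electronic energy above the separated molecules at B3LYP-D3(BJ)/def2-SVP in the gas phase. With the basis set exchanged, the saddle point has a barrier of 9.0 kcal/mol in electronic energy above the separated molecules at B3LYP-D3(BJ)/6-31G(d)//B3LYP-D3(BJ)/def2-SVP in the gas phase. Back on the basis set of the optimisation, with the functional exchanged, those geometries yield a barrier of 8.6 kcal/mol in electronic energy above the separated molecules at PBE0-D3(BJ)/def2-SVP//B3LYP-D3(BJ)/def2-SVP in the gas phase. A further functional on that basis set gives a barrier of 13.7 kcal/mol in electronic energy above the separated molecules at ωB97X-D/def2-SVP//B3LYP-D3(BJ)/def2-SVP in the gas phase. The last level brings a new functional and a new basis set, and on the same geometries it returns a barrier of 18.3 kcal/mol in electronic energy above the separated molecules at ωB97M-V/def2-TZVP//B3LYP-D3(BJ)/def2-SVP in the gas phase.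

Now the reaction energies, in the same order of levels. The step comes with a -62.5 kcal/mol reaction energy in electronic energy between the separate, relaxed molecules of the two sides at B3LYP-D3(BJ)/def2-SVP in the gas phase. The exchanged basis set yields a -61.7 kcal/mol reaction energy in electronic energy between the separate, relaxed molecules of the two sides at B3LYP-D3(BJ)/6-31G(d)//B3LYP-D3(BJ)/def2-SVP in the gas phase. The first exchanged functional gives a -70.3 kcal/mol reaction energy in electronic energy between the separate, relaxed molecules of the two sides at PBE0-D3(BJ)/def2-SVP//B3LYP-D3(BJ)/def2-SVP in the gas phase. The second has a -68.6 kcal/mol reaction energy in electronic energy between the separate, relaxed molecules of the two sides at ωB97X-D/def2-SVP//B3LYP-D3(BJ)/def2-SVP in the gas phase. The last level returns a -53.5 kcal/mol reaction energy in electronic energy between the separate, relaxed molecules of the two sides at ωB97M-V/def2-TZVP//B3LYP-D3(BJ)/def2-SVP in the gas phase.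

The shifts of the barrier against the geometry's own level come in that order too. For the exchange of basis set, in electronic energy in the gas phase, the change from B3LYP-D3(BJ)/def2-SVP to B3LYP-D3(BJ)/6-31G(d)//B3LYP-D3(BJ)/def2-SVP moves the barrier, counted from the separated molecules, by 0.6 kcal/mol, which counts as about the same. Turning to the exchange of functional on the basis set of the optimisation, in electronic energy in the gas phase, the change from B3LYP-D3(BJ)/def2-SVP to PBE0-D3(BJ)/def2-SVP//B3LYP-D3(BJ)/def2-SVP moves the barrier, counted from the separated molecules, by 0.9 kcal/mol, which counts as about the same. For the further functional on that basis set, in electronic energy in the gas phase, the change from B3LYP-D3(BJ)/def2-SVP to ωB97X-D/def2-SVP//B3LYP-D3(BJ)/def2-SVP raises the barrier, counted from the separated molecules, by 4.1 kcal/mol. Finally, for the level with a new functional and a new basis set, in electronic energy in the gas phase, the change from B3LYP-D3(BJ)/def2-SVP to ωB97M-V/def2-TZVP//B3LYP-D3(BJ)/def2-SVP raises the barrier, counted from the separated molecules, by 8.7 kcal/mol.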